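Let us put both molecules on the board and read what is drawn. In `C[C:5](O)=[O:1]` the carbon C5 carries a methyl group, a hydroxyl group and the doubly bonded oxygen O1. In `N[CH:4]=[O:9]` the carbon C4 carries an amino group, one hydrogen and the doubly bonded oxygen O9. The product is `C[C:5]1(O)[O:9][CH:4](N)[O:1]1`, a ring of two carbons and two oxygens in alternation, with every one of those groups still on its carbon.

We trace the bonds next. C5-O9 forms and O1-C4 forms, each joining the carbon of one molecule to the oxygen of the other. C5-O1 drops to a single bond, and C4-O9 drops to a single bond. At the saddle point the reacting atoms C5, O1, C4 and O9 form a ring of four atoms.

Now we need an energy scale for this step, and we fix the convention once: barriers are counted from the separated molecules; unless something else is named they are given in electronic energy, in the gas phase, at B3LYP-D3(BJ)/def2-SVP. The saddle point and the minima on both sides come from that optimisation, and every further level is a single point on those structures.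

What do we want to know? How high is the barrier of this step, and by how much does the number differ when we take those structures to each of the two other levels?

We begin with the shifts, one level after another. In the calculation, going from B3LYP-D3(BJ)/def2-SVP to M06-2X/def2-TZVP//B3LYP-D3(BJ)/def2-SVP, in electronic energy in the gas phase, moves the barrier, counted from the separated molecules, by 0.1 kcal/mol, which counts as about the same. Taking the second of the two in turn, going from B3LYP-D3(BJ)/def2-SVP to ωB97M-V/def2-TZVP//B3LYP-D3(BJ)/def2-SVP, in electronic energy in the gas phase, moves the barrier, counted from the separated molecules, by 0.5 kcal/mol, which counts as about the same.

That leaves the barriers themselves, in the same order of levels: with the saddle point and the minima on both sides kept as optimised at B3LYP-D3(BJ)/def2-SVP, the barrier in electronic energy above the separated molecules in the gas phase comes to 41.9 kcal/mol at B3LYP-D3(BJ)/def2-SVP, 42.0 kcal/mol at M06-2X/def2-TZVP and 41.4 kcal/mol at ωB97M-V/def2-TZVP.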